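Which groups sit on or next to the reacting atoms of `O=[N+]([O-])c1cccc([C@H:3]2[CH:6]=[CH:8][CH2:2]2)c1>>O=[N+]([O-])c1cccc(/[CH:3]=[CH:6]\[CH:8]=[CH2:2])c1`? C3 carries one hydrogen and an aryl ring, a benzene ring with a nitro group meta to the point where C3 is attached. The nitro group stands on that benzene ring and on none of the reacting atoms; it is drawn with a positive nitrogen and a negative oxygen on both sides of the arrow. C6 and C8 each carry one hydrogen, and C2 carries two. Among the four reacting carbons, C3 alone bears a group other than hydrogen, and in the reactant C6 and C2 are its two neighbours.

What are the two molecules? The reactant holds a four-membered carbon ring with one double bond, and the aryl ring is its single substituent. In that ring C6 and C8 are the doubly bonded pair, C3 is a stereocentre, and the single bond C3-C2 lies opposite the double bond. The product is an open chain of four carbons, running C3, C6, C8, C2, with the aryl ring on C3 at one end and a methylene end at C2. Its two double bonds alternate with one single bond, and the drawing places the aryl ring and C8 cis across the double bond at C3.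

The step drawn here, read from left to right, is an electrocyclic ring opening of a cyclobutene.

Which bonds change between these two structures? One bond breaks: C3-C2, and the ring is open. No pair of atoms gains a bond that it lacked in the reactant. The other three changes lie in the order of bonds already present: C3-C6 rises to a double bond, C8-C2 rises to a double bond, and C6-C8 drops to a single bond.

What stays as it was? No hydrogen moves, and the aryl ring and its nitro group keep all their connections. C3 keeps its aryl ring and its hydrogen, but it is a stereocentre no longer, now that it is a doubly bonded carbon of the chain.

Energies are electronic, at B3LYP-D3(BJ)/def2-SVP in the gas phase, counted from the minimum at the reactant end of the path; how far a bond has come means the share made of its change in Wiberg bond order between the path's two ends. The barrier comes to 35.2 kcal/mol, the reaction energy to -9.4 kcal/mol. At the saddle point C3-C2 measures 2.20 Å (bond order 0.55).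

There the breaking bond has come 46% of its way; in its class, 210 steps computed alike, the median is 45% and eight of ten lie between 41% and 49%: this step lies inside that span. Of these steps the half with a reaction energy of -9.5 kcal/mol or under has its saddle points at a median of 46%, the other half at 43%: 3 points apart, the more downhill half the further along, but step by step no tie bears it out (a correlation of +0.08 between reaction energy and progress): in this class the two halves do not part clearly; this step is of the less downhill half. Beside two other classes computed alike, from the most downhill on, each with its median reaction energy and the median of how far the bonds have come at its saddle points: 3,848 steps of the kind a Diels-Alder reaction: -34.9 kcal/mol, 35%; 36 steps of the kind a transfer of two hydrogens from an amine borane to an imine: -19.1 kcal/mol, 38%; this step's own class, 210 steps: -9.5 kcal/mol, 45%. On a next step of this step's class allow for 4 points to either side of the class's median: eight of ten or more of its steps lie within that.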